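How far along its path from reactant to product does the saddle point of this step lie, and where does it stand among the steps of its class? At the reactant end of the path, before any bond has started to change, the molecule is `COC[C:3](=[O:1])[C:7](C)(C)[B:9](OC)OC`, and at the product end it is `COC[C:3]([O:1][B:9](OC)OC)=[C:7](C)C`. As drawn, from left to right, this step is a 1,3-shift of boron from carbon to oxygen in an alpha-boryl ketone.

Read the reactant outward from the carbonyl group. C3 is the carbonyl carbon, and O1 is its double-bonded oxygen. The other two neighbours of C3 are C7 and a methylene carbon. That methylene carbon carries a methoxy group, so C3 bears a methoxymethyl group. C7 stands next to the carbonyl group and holds no hydrogen: its four neighbours are C3, B9 and the carbons of two methyl groups. B9 has three neighbours, namely C7 and the oxygen atoms of two methoxy groups. The reactant contains no ring, and no atom in it bears a formal charge.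

Now compare the two drawings atom by atom. One bond forms and one bond breaks between them. B9-O1 forms, and the boron atom takes the carbonyl oxygen as its third oxygen neighbour. B9-C7 breaks, and C7 loses its boron. The atoms O1, C3 and C7 remain joined in a chain at both ends, but the bonds of that chain change in the drawing. C3-O1 drops to a single bond. C7-C3 rises to a double bond.

The product can then be read the same way. O1 is bonded to both C3 and B9, so the oxygen now links the carbon skeleton to boron. B9 has three oxygen neighbours: O1 and the two methoxy oxygens. C3 carries O1, the methoxymethyl group and the double bond to C7. C7 carries its two methyl groups and the same double bond, which makes the alkene tetrasubstituted. The two methoxy groups on B9, the two methyl groups on C7 and the methoxymethyl group on C3 are drawn unchanged from one end of the path to the other.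

How far a bond has come means the share that it has made of its change in Wiberg bond order between the path's two ends; energies are electronic, at B3LYP-D3(BJ)/def2-SVP, in the gas phase, counted from the minimum at the reactant end of the path. This step's barrier is 22.7 kcal/mol and its reaction energy -21.7 kcal/mol. At the saddle point B9-O1 measures 1.61 Å (bond order 0.61) and B9-C7 measures 1.84 Å (bond order 0.52). There the two forming and breaking bonds have come 49% of their way on the mean; in its class, 65 steps computed alike, the median is 51% and eight of ten lie between 49% and 54%: this step lies at the lower edge of that span, within a point of its end. Up to a reaction energy of -15.1 kcal/mol, their median, these steps make up the more downhill half, with saddle points at a median of 51%; the other half at 52%: within a point of each other: in this class the two halves do not part; this step is of the more downhill half. Three classes, computed alike and ordered by their median reaction energies, each with that median and, behind it, the median of how far the bonds have come at its saddle points: 78 steps of the kind a Diels-Alder reaction with an alkyne as the dienophile: -54.9 kcal/mol, 29%; this step's own class, 65 steps: -15.1 kcal/mol, 51%; 167 steps of the kind a [2+2] cycloreversion of a beta-lactone to a ketene and a carbonyl compound: +25.3 kcal/mol, 62%. Of every 100 steps of this step's class 51 have the bond in B9-O1's place further along at the saddle point, 0 the one in B9-C7's place, and in 49 the two are level or no call can be made; for this step no call can be made. In this step's class the bonds have come within 3 points of the class's median in eight of ten or more of the steps: so much to allow for on a next step of the class.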